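Start with the groups in `C[C:5]#[N+:3][C-:9](c1ccccc1Cl)[CH:4]=[CH2:6]>>C[C:5]1=[N:3][C:9](c2ccccc2Cl)=[CH:4][CH2:6]1`. In the open-chain reactant, C5 carries a methyl group and is tied to N3 by a carbon-nitrogen triple bond. N3 bears the formal plus charge and is bonded to C5 and C9 alone. C9 bears the formal minus charge and holds two carbon groups. One is an ortho-chlorophenyl ring, with the chlorine on the ring carbon next to the point of attachment. The other is the vinyl group, whose inner carbon C4 has one hydrogen and whose outer carbon C6 is a methylene end with two hydrogens. C5 and C6 are the two ends of the chain C5, N3, C9, C4, C6. The new bond C5-C6 forms between these ends, and no bond breaks. In the same step, C5-N3 drops to a double bond, C4-C6 drops to a single bond, and C9-C4 rises to a double bond. The product is a neutral five-membered ring with one nitrogen atom in it. C6 is now a ring methylene.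

42 reactions that we have computed ourselves make up a card (a summary in numbers, counted over reactions of one class) of this reaction's class: each is, as drawn, a 1,5-electrocyclisation of a C-vinyl nitrile ylide; all of them start from a C-vinyl nitrile ylide with methyl on the nitrile carbon and a second group on the carbanion carbon. Electronic energies throughout, at ωB97M-V/def2-TZVP//B3LYP-D3(BJ)/def2-SVP in the gas phase; barriers are measured from the minimum at the reactant end of the path. On the card the middle eight tenths of the barriers run from 7.8 kcal/mol to 9.3 kcal/mol, around a median of 8.9 kcal/mol. The card's test on itself: each member is left out in turn and given the median of the others; the mean absolute error is 0.4 kcal/mol, and 98% of the estimates lie within two kcal/mol. Left out in its turn, this reaction is given 8.9 kcal/mol. For this reaction the calculation gives a barrier of 9.3 kcal/mol. Of the card's barriers eight in ten fill a range, and this one lies at its upper edge, within 0.1 kcal/mol of that end. At 0.4 kcal/mol too low, the estimate's miss is about as large as the card's mean error of 0.4 kcal/mol. At the saddle point, C5-C6 spans 2.41 Å to 2.47 Å over the card's middle eight tenths, is estimated at 2.43 Å and calculated at 2.41 Å.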